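The ring of atoms in which the bonds change has five members at the transition state, and the reaction as drawn shows where they come from: `FC(F)(F)[C:1]#[N+:4][O-:7].CO[C:6]1=[CH:2]CCC1=O>>CO[C@:6]12C(=O)CC[C@H:2]1[O:7][N:4]=[C:1]2C(F)(F)F`.

What does each partner bring to that ring? The first partner, `[O-:7][N+:4]#[C:1]C(F)(F)F`, brings an unbranched chain of three atoms. C1 is triply bonded to N4, which carries the formal plus charge, and N4 is singly bonded to O7, which carries the formal minus charge. The trifluoromethyl group stands on C1. The second partner, `CO[C:6]1=[CH:2]CCC1=O`, brings two atoms, C2 and C6, joined by the double bond of a five-membered carbocycle.

Which atom of that double bond is which? C6 bears the methoxy group and is joined to the ketone carbon of the carbocycle. C2 bears one hydrogen and is joined to a methylene group.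

Which new bonds appear? C1-C6 forms, and O7-C2 forms. Two bonds form and none breaks. The carbon end of the chain goes to the carbon with the methoxy group, and the oxygen end goes to the carbon with the hydrogen.

What becomes of the old multiple bonds? C1-N4 drops to a double bond, and C6-C2 drops to a single bond. The formal charges on N4 and O7 are gone as drawn in the product.

What does the product look like? In `CO[C@:6]12C(=O)CC[C@H:2]1[O:7][N:4]=[C:1]2C(F)(F)F`, a new five-membered ring with oxygen and nitrogen side by side shares an edge with the old carbocycle, and that edge is C6-C2. C6 now has four single bonds: to the methoxy oxygen, the ketone carbon, C2 and C1. C2 keeps its hydrogen and bears O7. C1 keeps the trifluoromethyl group. The ketone group and the two methylene groups stay as they were drawn.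

How high is the barrier of this step?

Each number in a solvent rests on single points at the gas-phase geometries, in electronic energy at B3LYP-D3(BJ)/def2-SVP, and is set against the gas phase; the barrier is counted from the complex of the two partners; up to 0.5 kcal/mol counts as about the same. For this step the calculation finds a barrier of 15.1 kcal/mol in the gas phase.

The conductor-like model raises the barrier by 0.7 kcal/mol in acetonitrile and raises it by 0.4 kcal/mol in toluene: the second counts as about the same as in the gas phase. SMD raises the barrier by 0.6 kcal/mol in acetonitrile and raises it by 0.7 kcal/mol in toluene. Which of the two continuum models is used, the conductor-like one or SMD, moves the barrier by no more than 0.5 kcal/mol for either solvent.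

By charge is meant the IAO charge. The labelled atoms are C1, N4 and O7 of the chain and C2 and C6 of the ring double bond, where C1-C6 and O7-C2 form, C1-N4 drops to a double bond and C6-C2 drops to a single bond. The labelled atoms bear 0.22 e less charge, whatever its sign, at the transition state than at the reactant end of the path. Take 100 steps computed alike whose labelled atoms bear over 0.10 e less charge, signs aside, at the transition state: acetonitrile in the conductor-like model lowers the barrier in 31 of them, leaves it about the same in 35 and raises it in 34; this step is among the 34 with the higher barrier; in SMD acetonitrile raises this step's barrier.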